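`CC(=O)O[C@@:6](C)([CH2:2][CH:8]=[CH2:9])[CH:1]=[CH2:4]`

Two sigma bonds define this rearrangement: C9-C4 forms, and C2-C6 breaks. The reactant is `CC(=O)O[C@@:6](C)([CH2:2][CH:8]=[CH2:9])[CH:1]=[CH2:4]`, and the product is `CC(=O)O/[C:6](C)=[CH:1]\[CH2:4][CH2:9][CH:8]=[CH2:2]`. In the reactant, C6 is a quaternary carbon that carries an acetoxy group, a methyl group, a vinyl group made of C1 and C4, and an allyl group made of C2, C8 and C9. The two terminal methylene carbons, C4 and C9, are the ones that become joined. The remaining changes can be read directly from the drawn structures. C8-C2 rises to a double bond. C6-C1 rises to a double bond. C9-C8 drops to a single bond. C1-C4 drops to a single bond. The product is therefore an open chain in which C6 keeps its acetoxy and methyl groups and is now part of an alkene, while C8 and C2 make up a new terminal vinyl group at the other end.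

The six reacting atoms, C6, C1, C4, C9, C8 and C2, form a ring of six atoms at the transition state, and the calculation finds it in a chair shape. The drawn structures leave several things open. Does the path pass through an intermediate? Where on the path does the transition state lie? How far has each of the two sigma bonds changed at a given point? How high is the barrier?

Two conventions are needed to follow the path. For the bonding analysis, the bond orders are of Wiberg's kind, in the IAO basis. For the energies, barriers are counted from the minimum at the reactant end of the path; unless something else is named they are given in electronic energy, in the gas phase, at B3LYP-D3(BJ)/def2-SVP.

On the overall form of the path, the path runs in one stage. The place to look at the reactant end is the pair of atoms C4 and C9, still unbonded in the drawing, and the bond that ties C2 to the quaternary centre: at 5% of the stretch of the path in which the bonds change the electronic energy at B3LYP-D3(BJ)/def2-SVP in the gas phase is 11.4 kcal/mol above the minimum at the reactant end of the path, with C9-C4 at 2.57 Å (bond order 0.06), C2-C6 at 1.63 Å (0.90).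

The next thing to look at is the top of the profile and the position it takes within the bond changes. In the computed path, the transition state comes at 51% of the stretch of the path in which the bonds change, and judged by how far the bond changes have come, the transition state is central. The geometry there is the chair ring already described, and the two sigma contacts can be read at that very place: at 51% of the stretch of the path in which the bonds change the electronic energy at B3LYP-D3(BJ)/def2-SVP in the gas phase is 30.8 kcal/mol above the minimum at the reactant end of the path, with C9-C4 at 2.14 Å (bond order 0.43), C2-C6 at 2.11 Å (0.44). For each sigma bond the calculation also locates its own midpoint. For the forming bond, C9-C4 is half changed at 55% of the stretch of the path in which the bonds change; for the breaking bond, C2-C6 is half changed at 48% of that stretch.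

Beyond the saddle point the attention turns to the product end, where C4 and C9 are drawn as bonded neighbours and C2 and C6 as separate alkene carbons: at 98% of the stretch of the path in which the bonds change the electronic energy at B3LYP-D3(BJ)/def2-SVP in the gas phase is 9.7 kcal/mol above the minimum at the reactant end of the path, with C9-C4 at 1.63 Å (bond order 0.92), C2-C6 at 2.53 Å (0.06).

What remains is the height of the barrier. The optimised saddle point corresponds to a 30.8 kcal/mol barrier in electronic energy above the minimum at the reactant end of the path at B3LYP-D3(BJ)/def2-SVP in the gas phase. A single-point evaluation on the same geometries yields a 38.0 kcal/mol barrier in electronic energy above the minimum at the reactant end of the path at ωB97M-V/def2-TZVP//B3LYP-D3(BJ)/def2-SVP in the gas phase.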